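The exam question: how far along its path does the saddle point of this step lie, and where does that place the step among its like?

The groups on and next to the reacting atoms can be read from the reaction as drawn, `[BH3-:7][NH3+:8].C/[N:5]=[CH:9]/CC(F)F>>[BH2:7][NH2:8].C[NH:5][CH2:9]CC(F)F`. On the left stands `[BH3-:7][NH3+:8]`, a molecule of two heavy atoms, boron B7 and nitrogen N8, joined by one bond. Each of these two atoms carries three hydrogens and no other group: H7 is one of the three on B7, and H8 is one of the three on N8. B7 bears a formal negative charge and N8 a formal positive charge. Beside it stands the imine `C/[N:5]=[CH:9]/CC(F)F`, in which N5 and C9 are joined by a double bond. N5 carries a methyl group and no hydrogen. C9 carries one hydrogen and a chain of two carbons: a methylene group stands next to C9, and the carbon at the end of the chain bears two fluorines and one hydrogen. The fluorines therefore sit on neither reacting atom of the imine, and they stand two carbons away from C9.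

As drawn, from left to right, this step is a transfer of two hydrogens from an amine borane to an imine.

Two bonds form, H8-N5 and H7-C9, and two bonds break, H8-N8 and B7-H7. H8 passes from nitrogen N8 to nitrogen N5, while H7 passes from boron B7 to carbon C9, all in the same step. C9-N5 drops to a single bond. No bond between two heavy atoms forms or breaks as drawn. On the right stands `[BH2:7][NH2:8]`, where B7 and N8 each carry two hydrogens and neither bears a formal charge. Next to it stands `C[NH:5][CH2:9]CC(F)F`, where N5 carries the methyl group, the former H8 and C9. In that product C9 carries its original hydrogen, the former H7 and the chain. The methyl group and the chain stay on the atoms that bore them on the left, and the two fluorines stay on the end carbon of the chain.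

Counted from the complex of the two partners, the energies are electronic, at B3LYP-D3(BJ)/def2-SVP in the gas phase; how far a bond has come is measured by the share made of its change in Wiberg bond order from end to end of the path. 17.6 kcal/mol up to the saddle point, -20.7 kcal/mol from end to end of the path. At the saddle point H8-N5 measures 1.38 Å (bond order 0.37), H7-C9 measures 1.47 Å (bond order 0.38), H8-N8 measures 1.22 Å (bond order 0.53) and B7-H7 measures 1.37 Å (bond order 0.56). On the mean the four forming and breaking bonds have come 39% of their way at the saddle point; the 82 steps of its class computed alike show a median of 38%, eight of ten between 35% and 40%: this step lies at the upper edge of that span, within a point of its end. Cut in two at their median reaction energy, -20.6 kcal/mol, these steps stand so: the more downhill half has its saddle points at a median of 38%, the other half at 38%: within a point of each other: in this class the two halves do not part; this step is of the more downhill half. Taken class by class, 167 classes computed alike: the classes' saddle points lie at a median of 26% in the third with the most downhill median reaction energies (-107.9 kcal/mol to -35.0 kcal/mol), 39% in the middle third, 51% in the third at the uphill end (-7.8 kcal/mol to +38.4 kcal/mol); this step's class, at -20.6 kcal/mol, belongs to the middle third; for related steps textbooks know this direction, the more downhill the earlier the saddle point, as the Hammond postulate. Within 3 points of the median of this step's class: there lie eight of ten or more of its steps, and so much a next step of the class has to allow for.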